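Which orientation of the alkyne gives the lower barrier when `[O-][S+]=C(C1CC1)C1CC1` adds across the triple bond of `CC#CBr`?

Start with the groups on the reacting atoms. In `C1CC1[C:5](C1CC1)=[S+:4][O-:2]` the carbon C5 carries two cyclopropyl groups and a double bond to S4, and S4 carries the oxygen O2. The drawing puts a formal positive charge on S4 and a formal negative charge on O2. In `C[C:6]#[C:7]Br` the triple bond joins C6, which carries the methyl group, to C7, which carries the bromine. Neither alkyne carbon bears a hydrogen.

The reacting ends of the first molecule are C5 and O2, and each alkyne carbon must meet one of them. Both products are drawn with a ring of five atoms: C5, S4, O2 and the two alkyne carbons. On the bromo-bearing carbon at oxygen path, `C1CC1[C:5](C1CC1)=[S+:4][O-:2].C[C:6]#[C:7]Br>>C[C:6]1=[C:7](Br)[O:2][S:4][C:5]1(C1CC1)C1CC1`, the new bonds are C5-C6 and O2-C7, and the product is `CC1=C(Br)OSC1(C1CC1)C1CC1`. On the bromo-bearing carbon at carbon path, `C1CC1[C:5](C1CC1)=[S+:4][O-:2].C[C:6]#[C:7]Br>>C[C:6]1=[C:7](Br)[C:5](C2CC2)(C2CC2)[S:4][O:2]1`, the new bonds are C5-C7 and O2-C6, and the product is `CC1=C(Br)C(C2CC2)(C2CC2)SO1`. Each path makes one carbon-carbon bond and one carbon-oxygen bond. They differ only in which alkyne carbon goes to which end.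

The forecaster reasoned that C5 would be the nucleophilic end and that C7 would be the more electrophilic alkyne carbon, probably mistakenly, as those roles more likely belong to O2 and C6. It judged that this electronic pull toward C5-C7 would be weak. The forecaster argued that the two cyclopropyl groups on C5 would press on any substituent arriving at that carbon. It thought that bromine would cost more at C5 than methyl, and it thought that the oxygen end would take the bromine easily. The forecaster expected that the path with the bromo-bearing carbon at oxygen would have the lower barrier. It guessed a definite size for the gap as well.

Energies are given in electronic energy at ωB97M-V/def2-TZVP//B3LYP-D3(BJ)/def2-SVP in the gas phase, unless something else is named, and a barrier is counted from the separated molecules. On the order of the two barriers, the blind forecast that the bromo-bearing carbon at oxygen path would have the lower barrier does not hold: the barrier in electronic energy above the separated molecules at ωB97M-V/def2-TZVP//B3LYP-D3(BJ)/def2-SVP in the gas phase on the bromo-bearing carbon at carbon path, 22.6 kcal/mol, is lower than that on the bromo-bearing carbon at oxygen path, 27.0 kcal/mol. The blind forecast of 2.0 kcal/mol for the gap by which the bromo-bearing carbon at oxygen path would lie below the other, both barriers taken in electronic energy above the separated molecules at ωB97M-V/def2-TZVP//B3LYP-D3(BJ)/def2-SVP in the gas phase, came out 6.4 kcal/mol too large.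

In the calculation, the bromo-bearing carbon at carbon path is favoured over the bromo-bearing carbon at oxygen path, of the paths computed. Set side by side, the barrier in electronic energy above the separated molecules at ωB97M-V/def2-TZVP//B3LYP-D3(BJ)/def2-SVP in the gas phase of the bromo-bearing carbon at oxygen path lies 4.4 kcal/mol above that of the bromo-bearing carbon at carbon path.

What do the two saddle points look like? The charges are IAO charges and the bond orders are of Wiberg's kind, in the IAO basis, at B3LYP-D3(BJ)/def2-SVP. One optimised structure has lengths of 2.35 Å for C5-C6 and 2.09 Å for O2-C7 at the transition state of the bromo-bearing carbon at oxygen path. At the transition state of the bromo-bearing carbon at oxygen path, C5-C6 and O2-C7 are about equally far along. The other optimised structure has lengths of 2.33 Å for C5-C7 and 2.14 Å for O2-C6 at the transition state of the bromo-bearing carbon at carbon path. The transition state is early in both paths.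

How is the charge spread over the reacting atoms at these two points? The two paths are about the same in the charge on C5 and the charge on O2, all at the transition state. The alkyne carbons are the atoms to compare next. One saddle point carries a charge of -0.10 e on C6 at the transition state of the bromo-bearing carbon at oxygen path and a charge of -0.12 e on C7. The other carries a charge of -0.26 e on C7 at the transition state of the bromo-bearing carbon at carbon path and a charge of 0.06 e on C6.

And what of the two products, each with its own placing of bromine and methyl on the ring? The reaction energy in electronic energy between the separate, relaxed molecules of the two sides at ωB97M-V/def2-TZVP//B3LYP-D3(BJ)/def2-SVP in the gas phase on the bromo-bearing carbon at oxygen path, -50.9 kcal/mol, is higher than that on the bromo-bearing carbon at carbon path, -54.6 kcal/mol.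

For the same two saddle points, the barrier in electronic energy above the separated molecules at B3LYP-D3(BJ)/def2-SVP in the gas phase on the bromo-bearing carbon at carbon path, 13.2 kcal/mol, is lower than that on the bromo-bearing carbon at oxygen path, 17.3 kcal/mol.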